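Which bonds have to be made and broken in `C[CH2:9][O:3][O:6][N:8]=[O:4]>>C[CH2:9]/[O+:4]=[N:8]\[O:6][O-:3]`? C9-O4 forms and C9-O3 breaks. The ethyl group, attached through its methylene end C9, leaves O3 and comes to rest on O4, the terminal oxygen of the chain. The atoms O3, O6, N8 and O4 stay linked in that same order throughout. The reactant as drawn carries no formal charges, whereas the product as drawn has a positive charge on O4 and a negative charge on O3.

A drawing gives no energy, and a sceptic asks where any energy comes from. The saddle point and the minima on both sides were optimised at B3LYP-D3(BJ)/def2-SVP, and every other level here is a single point on those geometries. Three things remain open. How high is the saddle point at the geometry's own level? What does each further level give for this same saddle point? By how much does each one differ from the geometry's own level?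

Energies are given in electronic energy at B3LYP-D3(BJ)/def2-SVP in the gas phase, unless something else is named, and a barrier is counted from the minimum at the reactant end of the path. The migrating ethyl group faces a barrier in electronic energy above the minimum at the reactant end of the path at B3LYP-D3(BJ)/def2-SVP in the gas phase that comes to 59.6 kcal/mol. That number alone tells us nothing about the other three levels, and each has to be heard in turn. The first single point gives a barrier in electronic energy above the minimum at the reactant end of the path at B3LYP/def2-SVP//B3LYP-D3(BJ)/def2-SVP in the gas phase that comes to 60.8 kcal/mol. The second brings a barrier in electronic energy above the minimum at the reactant end of the path at M06-2X/def2-TZVP//B3LYP-D3(BJ)/def2-SVP in the gas phase that comes to 68.2 kcal/mol. The third yields a barrier in electronic energy above the minimum at the reactant end of the path at ωB97M-V/def2-TZVP//B3LYP-D3(BJ)/def2-SVP in the gas phase that comes to 64.4 kcal/mol.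

What about the other end of the path, where the product minimum lies? Here the step carries a reaction energy of 41.4 kcal/mol in electronic energy between the minima at the two ends of the path at B3LYP-D3(BJ)/def2-SVP in the gas phase. The first single point returns a reaction energy of 42.3 kcal/mol in electronic energy between the minima at the two ends of the path at B3LYP/def2-SVP//B3LYP-D3(BJ)/def2-SVP in the gas phase. Next comes a reaction energy of 44.6 kcal/mol in electronic energy between the minima at the two ends of the path at M06-2X/def2-TZVP//B3LYP-D3(BJ)/def2-SVP in the gas phase. The third entry is a reaction energy of 44.8 kcal/mol in electronic energy between the minima at the two ends of the path at ωB97M-V/def2-TZVP//B3LYP-D3(BJ)/def2-SVP in the gas phase.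

That leaves the last question, the size of each difference in the barrier, taken in the same order of levels. Set against B3LYP-D3(BJ)/def2-SVP, B3LYP/def2-SVP//B3LYP-D3(BJ)/def2-SVP raises the barrier, counted from the minimum at the reactant end of the path, by 1.2 kcal/mol, both in electronic energy in the gas phase. Next, set against B3LYP-D3(BJ)/def2-SVP, M06-2X/def2-TZVP//B3LYP-D3(BJ)/def2-SVP raises the barrier, counted from the minimum at the reactant end of the path, by 8.6 kcal/mol, both in electronic energy in the gas phase. Finally, set against B3LYP-D3(BJ)/def2-SVP, ωB97M-V/def2-TZVP//B3LYP-D3(BJ)/def2-SVP raises the barrier, counted from the minimum at the reactant end of the path, by 4.8 kcal/mol, both in electronic energy in the gas phase.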